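The bonds at stake in `C[C:7]1(C)[C:1](=O)[O:8][C@H:6]1c1ccc([N+](=O)[O-])cc1>>C[C:7](C)=[CH:6]c1ccc([N+](=O)[O-])cc1.O=[C:1]=[O:8]` are C7-C1 and C6-O8, which break, and C7-C6 and O8-C1, which each rise to a double bond. As drawn, from left to right, this step is a loss of carbon dioxide from a beta-lactone ([2+2] cycloreversion to an alkene).

The reactant is one neutral molecule built around a four-membered ring, with three carbons and one oxygen in that ring. Going round it, C1 is bonded to O8, O8 to C6, C6 to C7, and C7 back to C1. C1 is the carbonyl carbon: besides its two ring bonds it carries a double bond to an oxygen outside the ring, so C1 and O8 make up the ester link of the lactone. O8 is the ring oxygen, with single bonds to C1 and C6. C6 is a stereocentre: it bears one hydrogen and an aryl ring, a benzene ring with a nitro group in the para position. C7 is a quaternary carbon: it bears two methyl groups and has no hydrogen.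

The two bonds that break, C7-C1 and C6-O8, share no atom. They cut the ring into two fragments, one holding C6 and C7, the other holding C1 and O8. No hydrogen moves from one atom to another. The two methyl groups, the hydrogen and the aryl ring each stay on their carbon. The only formal charges as drawn are those within the nitro group, and they stay there.

In `C[C:7](C)=[CH:6]c1ccc([N+](=O)[O-])cc1` the new double bond joins C7, bearing its two methyl groups, to C6, bearing its hydrogen and the aryl ring, and the stereocentre at C6 is gone. The other product, `O=[C:1]=[O:8]`, is carbon dioxide: C1 now bears two double bonds to oxygen, one of them to O8.

Counted from the reactant at its lowest located minimum; in this class one molecule passes through the saddle point; all at B3LYP-D3(BJ)/def2-SVP, geometries and harmonic frequencies too, as an ideal gas at 298.15 K and 1 atm. From electronic to Gibbs free energy a barrier adds three changes: zero-point energy, thermal enthalpy, and entropy times minus the temperature. 39.2 kcal/mol in electronic energy, 35.8 kcal/mol in free energy: a correction of -3.4 kcal/mol. One molecule keeps its translation and nearly all its rotation: the entropy term alone comes to -1.2 kcal/mol. Over 170 counted reactions of the class: a median of -2.9 kcal/mol, -3.4 kcal/mol to -2.3 kcal/mol for four in five; here it lies at the lower end of that range. For a further reaction of the class: its electronic barrier less 2.9 kcal/mol, margin 0.6 kcal/mol: enough in at least four of five counted reactions. What the median correction gives here, 36.3 kcal/mol, misses the computed 35.8 kcal/mol by 0.5 kcal/mol: inside the margin.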